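The forecaster's first thought was that this would be a double hydrogen transfer, with both hydrogens handed over in a single step. Before going through its reasoning, I want the structures down so I can redraw them later.

The reactants are `N=[C:6]=[CH2:2]` and `C/C=[CH:5]/[NH2:8]`. The products are `[H]/N=[CH:6]\[CH3:2]` and `CC=[C:5]=[NH:8]`. Reading the labels: H8 sits on N8 and H5 sits on C5 in the second reactant. In the products the former H8 is on C2 and the former H5 is on C6. So H8-N8 breaks, C2-H8 forms, H5-C5 breaks and C6-H5 forms. The six atoms C2, C6, H5, C5, N8 and H8 make up the ring of the transition state.

Now the forecast. The forecaster reasoned that the energies of the two sides should come close to balance. It reasoned that what is won by saturating the carbon-carbon double bond of one partner would be used up in turning the other partner into a cumulene. From that balance the forecaster concluded that the transition state would be central. For H5 the forecaster argued that a shift between two carbons of like character would get no polar help. It expected H5 to sit closer to C5 than to C6, with both bonds stretched. For the barrier the forecaster thought that an exchange of this kind should be costly, and it expected some relief from the polar transfer of H8 to C2.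

Next, the saddle point as a picture. The calculation gives lengths of 1.48 Å for C6-H5 and 1.30 Å for C2-H8 and 1.24 Å for H5-C5 and 1.39 Å for H8-N8 at the transition state. A note on definitions for what comes next: the charges are IAO charges and the bond orders are of Wiberg's kind, in the IAO basis, at B3LYP-D3(BJ)/def2-SVP on the data set's geometries. For the H5 pair the calculation gives H5-C5 with a bond order of 0.58 at the transition state and C6-H5 with a bond order of 0.34. For the H8 pair it gives H8-N8 with a bond order of 0.39 and C2-H8 with a bond order of 0.54. On how far the H5 bonds have come: H5-C5 has made 38% of its change in bond order, and C6-H5 has made 36% of its change in bond order. On the H8 bonds: H8-N8 has made 58% of its change in bond order, and C2-H8 has made 57% of its change in bond order. Over the whole ring, the four forming and breaking bonds have made 47% of their change in bond order on average. The calculation also gives a synchronicity of 0.85 at the transition state. The two skeleton bonds of the ring show up as N8-C5 with a bond order of 1.41 at the transition state and C2-C6 with a bond order of 1.28. Charges worth keeping for the H8 transfer are H8 with a charge of 0.19 e, N8 with a charge of -0.47 e and C2 with a charge of -0.47 e.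

Now the energies, and the convention comes with them: energies are given in electronic energy at B3LYP-D3/TZVP in the gas phase, unless something else is named, and a barrier is counted from the separate reactants, each as the data set optimised it on its own. The energies are the RGD1 data set's own, at B3LYP-D3/TZVP; the set assigned the saddle point to this reaction with a trained classifier and reports no path followed from it at a DFT level; bond orders and charges are ours, at B3LYP-D3(BJ)/def2-SVP on the data set's geometries. For the forward direction the calculation gives a 54.4 kcal/mol barrier in electronic energy at B3LYP-D3/TZVP in the gas phase (above the separate reactants, each as the data set optimised it on its own). Between the two sides it gives a reaction energy of -1.0 kcal/mol in electronic energy at B3LYP-D3/TZVP in the gas phase (between the molecules of the two sides, each as the data set optimised it on its own). For the way back it gives a reverse barrier of 55.4 kcal/mol in electronic energy at B3LYP-D3/TZVP in the gas phase (above the separate products, each as the data set optimised it on its own).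

Verdicts, item by item. On the position of the saddle point: the blind forecast that the transition state would be central holds: the saddle point is central. On the forming bond of H5: the blind forecast of 1.45 Å for C6-H5 at the transition state came out 0.03 Å too short, which counts as a hit. On the breaking bond of H5: the forecast of 1.35 Å for H5-C5 came out 0.11 Å too long, which counts as a hit. On the height: the blind forecast of 34.0 kcal/mol for the barrier in electronic energy at B3LYP-D3/TZVP in the gas phase (above the separate reactants, each as the data set optimised it on its own) came out 20.4 kcal/mol too low.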